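Look at the reactant with me, `FC(F)[C@@H:7]([CH2:8][CH:1]=[CH2:3])[CH:5]=[CH2:4]`, and read off what sits where. C7 is the carbon with the stereocentre, and it carries three carbon groups: the difluoromethyl group, the vinyl group made of C5 and C4, and the allyl group that starts at the methylene C8 and runs on through C1 to the terminal methylene C3. So you have two terminal alkenes, joined through C8 and C7. The fluorines sit one carbon outside the set of reacting atoms, on the neighbour of C7.

What has to happen to reach the product, `FC(F)/[CH:7]=[CH:5]\[CH2:4][CH2:3][CH:1]=[CH2:8]`? Trace the labels. C3-C4 forms between the two alkene ends. C8-C7 breaks. C3-C1 drops to a single bond and C1-C8 rises to a double bond. On the other arm, C5-C4 drops to a single bond and C7-C5 rises to a double bond. The difluoromethyl group now stands on an alkene carbon, and C8 has become a terminal methylene. The whole step is `FC(F)[C@@H:7]([CH2:8][CH:1]=[CH2:3])[CH:5]=[CH2:4]>>FC(F)/[CH:7]=[CH:5]\[CH2:4][CH2:3][CH:1]=[CH2:8]`. At the saddle point the reacting atoms form a ring of six atoms, and the optimised structure has it as a chair.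

Now the question for today. The saddle point and the minima on both sides were optimised once, and every other level is a single point on those structures. How high is the barrier at each level? How high does the product lie against the reactant? And by how much does each level differ from the geometry's own?

You need the convention before any energy: the level is B3LYP-D3(BJ)/def2-SVP in the gas phase and the energies are given in electronic energy, unless something else is named; a barrier is counted from the reactant at its lowest located minimum.

Start with the barriers: with the saddle point and the minima on both sides kept as optimised at B3LYP-D3(BJ)/def2-SVP, the barrier in electronic energy above the reactant at its lowest located minimum in the gas phase comes to 32.9 kcal/mol at B3LYP-D3(BJ)/def2-SVP, 36.0 kcal/mol at B3LYP/def2-SVP, 36.2 kcal/mol at M06-2X/6-31G(d) and 33.6 kcal/mol at PBE0-D3(BJ)/def2-TZVP.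

What about the two sides of the step? The geometry's own level yields a reaction energy of 1.0 kcal/mol in electronic energy between the separate, relaxed molecules of the two sides at B3LYP-D3(BJ)/def2-SVP in the gas phase. Take away the dispersion term and you get a reaction energy of 1.0 kcal/mol in electronic energy between the separate, relaxed molecules of the two sides at B3LYP/def2-SVP//B3LYP-D3(BJ)/def2-SVP in the gas phase. Next comes a reaction energy of 1.8 kcal/mol in electronic energy between the separate, relaxed molecules of the two sides at M06-2X/6-31G(d)//B3LYP-D3(BJ)/def2-SVP in the gas phase. Then you find a reaction energy of 0.4 kcal/mol in electronic energy between the separate, relaxed molecules of the two sides at PBE0-D3(BJ)/def2-TZVP//B3LYP-D3(BJ)/def2-SVP in the gas phase.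

Now the shifts of the barrier, in the same order of levels. To begin, set against B3LYP-D3(BJ)/def2-SVP, B3LYP/def2-SVP//B3LYP-D3(BJ)/def2-SVP raises the barrier, counted from the reactant at its lowest located minimum, by 3.1 kcal/mol, both in electronic energy in the gas phase. Then, set against B3LYP-D3(BJ)/def2-SVP, M06-2X/6-31G(d)//B3LYP-D3(BJ)/def2-SVP raises the barrier, counted from the reactant at its lowest located minimum, by 3.2 kcal/mol, both in electronic energy in the gas phase. And to close the series, set against B3LYP-D3(BJ)/def2-SVP, PBE0-D3(BJ)/def2-TZVP//B3LYP-D3(BJ)/def2-SVP moves the barrier, counted from the reactant at its lowest located minimum, by 0.7 kcal/mol, which counts as about the same, both in electronic energy in the gas phase.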